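`O=C1/C([C@@H](C1=O)[N:6](CCC(C)(C)C)CCC[CH2:5][Br:3])=C\c1ccc(Br)cc1`

Step to work through: N6-C5 has to form and C5-Br3 has to break in `O=C1/C([C@@H](C1=O)[N:6](CCC(C)(C)C)CCC[CH2:5][Br:3])=C\c1ccc(Br)cc1>>CC(C)(CC[N+:6]1([CH2:5]CCC1)[C@H]1/C(C(C1=O)=O)=C/c1ccc(Br)cc1)C.[Br-:3]`. What happens here is a displacement of bromide by an amine of the same chain, which closes a ring.

What sits on the reacting atoms? In the reactant, N6 is neutral and has three carbon neighbours. One is the four-carbon chain whose terminal methylene carbon, C5, carries Br3. Three methylene groups lie between N6 and C5. The second neighbour on N6 belongs to a two-carbon chain capped by a tert-butyl group. The third is a ring carbon bearing one hydrogen. That ring has four members, with two adjacent ketone carbonyls and an exocyclic alkene whose outer carbon bears a para-bromophenyl group. The bromine on the aryl ring is untouched in the drawn product. In the product, N6 has four carbon neighbours and a formal positive charge, and Br3 stands apart as bromide. The new ring has five atoms.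

Open questions: how far has each of the two bonds changed at the saddle point? How large is the barrier, and where does the step come out in energy?

Note for later: Wiberg bond orders were taken from GFN2-xTB. The calculation returns C5-Br3 of length 1.95 Å at the reactant end of the path. The saddle point shows N6-C5 at 2.04 Å and C5-Br3 at 2.47 Å in the transition structure. The same geometry carries a bond order of 0.32 for N6-C5 and a bond order of 0.55 for C5-Br3. The product side shows N6-C5 at 1.54 Å at the path's end.

Now the energies: the zero is the starting minimum, in gas-phase electronic energy, save where noted. Behind both energies and geometries stands the neural network potential OrbMol v2. In the calculation this step has a 24.7 kcal/mol barrier. The balance of the step is a reaction energy of -0.8 kcal/mol, between the two end minima, with the products together as an ion pair. One starting conformer lies behind the barrier. The potential imitates ωB97M-V with def2-TZVPD.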